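Which nitrogen of `[N-]=[N+]=Nc1ccc(Cl)cc1` ends up on which carbon of `C=C(C)[N+](=O)[O-]`, and can the calculation tell the two pairings apart?

Labelled, the partners read `Clc1ccc([N:8]=[N+:6]=[N-:7])cc1` and `C[C:5]([N+](=O)[O-])=[CH2:9]`. Along the nitrogen chain, N8 carries the chlorophenyl ring, N6 is the middle nitrogen and N7 is the terminal one. The double bond joins C5 and C9; C5 carries the methyl group and the nitro group, and C9 is the methylene end. Two bonds form on either path and a five-membered ring closes, with N8, N6 and N7 all in it beside C5 and C9. The whole fork lies in which end meets which.

One path, substituted carbon at substituted nitrogen, is drawn `Clc1ccc([N:8]=[N+:6]=[N-:7])cc1.C[C:5]([N+](=O)[O-])=[CH2:9]>>C[C@:5]1([N+](=O)[O-])[N:8](c2ccc(Cl)cc2)[N:6]=[N:7][CH2:9]1`. Its new bonds are N8-C5 and N7-C9: the nitrogen with the aryl ring sits directly on the carbon with the nitro group. The other path, substituted carbon at terminal nitrogen, is drawn `Clc1ccc([N:8]=[N+:6]=[N-:7])cc1.C[C:5]([N+](=O)[O-])=[CH2:9]>>C[C@:5]1([N+](=O)[O-])[N:7]=[N:6][N:8](c2ccc(Cl)cc2)[CH2:9]1`. Its new bonds are N8-C9 and N7-C5: the nitrogen with the aryl ring sits on the methylene carbon, and the terminal nitrogen sits on the carbon with the nitro group. On both paths, C5-C9 drops to a single bond and N8-N6 drops to a single bond.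

A convention for these notes: charges are IAO charges and bond orders are Wiberg bond orders in the IAO basis, at B3LYP-D3(BJ)/def2-SVP. What is open? How far have the new bonds come at each transition state, how high is each barrier, and do the two ring products differ in energy?

Take the substituted carbon at substituted nitrogen path. At its transition state the reacting atoms form a ring of five atoms, and in the optimised structure N8-C5 at the transition state of the substituted carbon at substituted nitrogen path, 2.22 Å, is longer than N7-C9, 1.98 Å. Now the substituted carbon at terminal nitrogen path, where the reacting atoms again form a ring of five atoms. Here N8-C9 at the transition state of the substituted carbon at terminal nitrogen path, 2.04 Å, is shorter than N7-C5, 2.19 Å.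

How high are the two barriers? Barriers are counted from the separated molecules; unless something else is named they are given in electronic energy, in the gas phase, at ωB97M-V/def2-TZVP//B3LYP-D3(BJ)/def2-SVP. Set beside each other, the barrier in electronic energy above the separated molecules at ωB97M-V/def2-TZVP//B3LYP-D3(BJ)/def2-SVP in the gas phase on the substituted carbon at terminal nitrogen path, 16.6 kcal/mol, and that on the substituted carbon at substituted nitrogen path, 17.2 kcal/mol, are about the same. As for the gap, the barrier in electronic energy above the separated molecules at ωB97M-V/def2-TZVP//B3LYP-D3(BJ)/def2-SVP in the gas phase of the substituted carbon at substituted nitrogen path and that of the substituted carbon at terminal nitrogen path lie 0.6 kcal/mol apart, which counts as about the same. On the naming of a winner, the substituted carbon at terminal nitrogen path and the substituted carbon at substituted nitrogen path lie too close to name a winner. What about the two ring products? The reaction energy in electronic energy between the separate, relaxed molecules of the two sides at ωB97M-V/def2-TZVP//B3LYP-D3(BJ)/def2-SVP in the gas phase on the substituted carbon at terminal nitrogen path, -29.6 kcal/mol, and that on the substituted carbon at substituted nitrogen path, -29.7 kcal/mol, are about the same.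

Back to the saddle points, one question at a time. How close to the separated molecules do they stand? The transition state is early in both paths. Which new bond has come further on the substituted carbon at substituted nitrogen path? N7-C9 is further along than N8-C5 at the transition state of the substituted carbon at substituted nitrogen path. And the two carbons, which meet different nitrogens on the two paths? That saddle point shows C5 with a charge of 0.07 e at the transition state of the substituted carbon at substituted nitrogen path and C9 with a charge of -0.26 e. The other pairing shows C5 with a charge of 0.03 e at the transition state of the substituted carbon at terminal nitrogen path and C9 with a charge of -0.23 e. For the nitrogens, the two paths are about the same in the charge on N8 and the charge on N7, all at the transition state. One more pair of barriers to keep beside these: the barrier in electronic energy above the separated molecules at B3LYP-D3(BJ)/def2-SVP in the gas phase on the substituted carbon at terminal nitrogen path, 11.6 kcal/mol, is higher than that on the substituted carbon at substituted nitrogen path, 10.5 kcal/mol.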